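What happens when these two molecules meet, and how high is the barrier?

Good place to begin: read the reaction as drawn, `C[CH2:7][OH:8].Fc1cc(F)cc(C[CH:5]=[O:2])c1>>C[CH:7]=[O:8].Fc1cc(F)cc(C[CH2:5][OH:2])c1`. In the left partner, C7 bears a methyl group, H7 and O8, and O8 bears H8. In the right partner, C5 is double-bonded to O2 and bears a methylene group, which links it to a benzene ring with two fluorine atoms. Across the arrow, H7 leaves C7 for C5, and H8 leaves O8 for O2. So H7-C5 and H8-O2 form, while H7-C7 and O8-H8 break. C7-O8 rises to a double bond and C5-O2 drops to a single bond.

The step drawn here, read from left to right, is an uncatalysed transfer of two hydrogens from an alcohol to a carbonyl group.

Now let me give you a forecast made from the structures alone. The forecaster reasoned that the shift of H8 to O2 would be cheap. It thought that this shift should also make C5 readier to accept H7. The forecaster expected the passage of H7 from C7 to C5 to be the expensive part, since both carbons would have to draw close and C7 would have to flatten. H8-O2 should therefore change before H7-C5, and the path should run in two stages, with the shift of H8 followed by the jump of H7. The forecaster judged the exchange to be close to neutral, so the transition state should be central. The forecaster argued that the carbonyl group would have no metal or acid to polarise it, and it guessed its barrier from that.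

Now we can walk along the path. For the energies, the level is B3LYP-D3(BJ)/def2-SVP in the gas phase, the energies are given in electronic energy and a barrier is counted from the complex of the two partners, unless something else is named. For the bonds, by bond order is meant the Wiberg bond order in the IAO basis, by charge the IAO charge.

Take H7-C5 and H8-O2 and read their lengths. 24% into the stretch of the path in which the bonds change, the electronic energy at B3LYP-D3(BJ)/def2-SVP in the gas phase stands at 16.6 kcal/mol above the complex of the two partners; H7-C5 is 1.69 Å long (bond order 0.12), H8-O2 is 1.52 Å long (0.14), H7-C7 is 1.12 Å long (0.82), O8-H8 is 0.98 Å long (0.73).

Where does the transition state lie? 52% of the stretch of the path in which the bonds change lies before the transition state. The blind forecast that the transition state would be central holds: judged by how far the bond changes have come at the transition state, 49% on average (under 40% early, over 60% late), the transition state is central; the per cent of the stretch says where it lies on the way, which is another measure.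

How high does it stand? The calculation gives a 34.1 kcal/mol barrier above the complex of the two partners, in electronic energy at ωB97M-V/def2-TZVP//B3LYP-D3(BJ)/def2-SVP in the gas phase. Beside that stands a 28.7 kcal/mol barrier above the complex of the two partners, in electronic energy at B3LYP-D3(BJ)/def2-SVP in the gas phase. The blind forecast of 38.0 kcal/mol for the barrier in electronic energy above the complex of the two partners at B3LYP-D3(BJ)/def2-SVP in the gas phase proved 9.3 kcal/mol too high.

Do the bonds change together or one after the other? Along the path H7-C7 and O8-H8 change together. As to the sequence of H8-O2 and H7-C5, the blind forecast that H8-O2 would change before H7-C5 along the path stays open: the calculation does not settle it. The forecast that the path would run in two stages does not hold: the path has a single stage.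

Next, turn to H7-C7 and O8-H8. 95% into the stretch of the path in which the bonds change, the electronic energy at B3LYP-D3(BJ)/def2-SVP in the gas phase stands at 9.6 kcal/mol above the complex of the two partners; H7-C5 is 1.11 Å long (bond order 0.88), H8-O2 is 0.98 Å long (0.75), H7-C7 is 1.85 Å long (0.06), O8-H8 is 1.58 Å long (0.12).

At 95% of that stretch the path is not yet at its end: the energy there lies 13.5 kcal/mol above the minimum at the product end of the path. The step as a whole comes to a -3.9 kcal/mol reaction energy between the minima at the two ends of the path, in electronic energy at B3LYP-D3(BJ)/def2-SVP in the gas phase. At this level and between these minima, the exchange lies on the downhill side of the forecaster's guess of close to neutral.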